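Start with what is drawn. The reactant `O=[C:9](O)[NH:3][NH:8][NH:6][NH2:1]` is a carbamic acid: the carbonyl carbon C9 carries a carbonyl oxygen, a hydroxyl group and the nitrogen N3. From N3 a chain of four nitrogens runs through N8 and N6 to the free amino group N1 at the other end. The products are a new carbamic acid, `O=[C:9](O)[NH2:1]`, and a three-nitrogen fragment, `[H]/[N:6]=[NH+:8]/[NH-:3]`, drawn with a negative charge on N3 and a positive charge on N8. To get there, C9-N1 forms, N3-C9 breaks and N6-N1 breaks. The atoms C9, N3, N8, N6 and N1 make up a ring of five at the transition state.

From the structures one would expect an addition of the terminal amino nitrogen to the carbonyl carbon, with the two oxygens able to take up negative charge. The forecaster reasoned that this addition would give a tetrahedral-like arrangement at the carbon. It reasoned that collapse of this arrangement would expel N3, so that N3-C9 should break before N6-N1. The forecaster pictured the nitrogen-nitrogen bond giving way only once the carbon was firmly attached to N1. The forecaster concluded that the path would run in two stages through one transition state, addition and then fragmentation. The transition state was expected to be central, since the forecaster thought the addition would be partly done there and the leaving bond just starting to stretch. The forecaster expected a costly climb, since it reasoned that cutting a nitrogen-nitrogen bond, building a small ring of electronegative atoms and separating charge without any medium would all have to be paid for.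

Now along the path. Two conventions are needed: bond orders are Wiberg bond orders in the IAO basis and charges are IAO charges, and barriers are counted from the minimum at the reactant end of the path; unless something else is named they are given in electronic energy, in the gas phase, at B3LYP-D3(BJ)/def2-SVP. The thing to look at near the reactant end is how the amino nitrogen stands to the carbonyl carbon and what the two old bonds are like: 1% into the stretch of the path in which the bonds change, the electronic energy at B3LYP-D3(BJ)/def2-SVP in the gas phase stands at 16.7 kcal/mol above the minimum at the reactant end of the path; C9-N1 is 2.41 Å long (bond order 0.06), N3-C9 is 1.41 Å long (1.03), N6-N1 is 1.41 Å long (1.04). Next comes the question of where the top of the path is, and the calculation puts it so that the transition state lies at 60% of the stretch of the path in which the bonds change. The calculation gives for the climb a barrier of 49.5 kcal/mol in electronic energy above the minimum at the reactant end of the path at B3LYP-D3(BJ)/def2-SVP in the gas phase. Beside it stands a barrier of 50.3 kcal/mol in electronic energy above the minimum at the reactant end of the path at ωB97M-V/def2-TZVP//B3LYP-D3(BJ)/def2-SVP in the gas phase. On the height, the blind forecast of 40.0 kcal/mol for the barrier in electronic energy above the minimum at the reactant end of the path at B3LYP-D3(BJ)/def2-SVP in the gas phase came out 9.5 kcal/mol too low. On the position of the top, the blind forecast that the transition state would be central holds: judged by how far the bond changes have come, the transition state is central.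

What to look at next is the far end, where the new carbamic acid and the three-nitrogen fragment have come apart: 100% into the stretch of the path in which the bonds change, the electronic energy at B3LYP-D3(BJ)/def2-SVP in the gas phase stands at 18.2 kcal/mol above the minimum at the reactant end of the path; C9-N1 is 1.36 Å long (bond order 1.19), N3-C9 is 2.22 Å long (0.10), N6-N1 is 2.49 Å long (0.04).

Do the bonds change one after the other? For the two bonds at the carbon the calculation says that along the path C9-N1 changes before N3-C9. On the sequence, the blind forecast that N3-C9 would change before N6-N1 along the path stays open: the calculation does not settle it. On the shape of the path, the forecast that the path would run in two stages does not hold: the path has a single stage.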